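`N#CC[C:8]#[N+:2][S-:5].CO[C:3]1=[CH:6]CCC1=O>>CO[C@:3]12C(=O)CC[C@H:6]1[C:8](CC#N)=[N:2][S:5]2`

`C[C:8]#[N+:2][S-:5].CO[C:3]1=[CH:6]CCC1=O>>CO[C@@:3]12C(=O)CC[C@@H:6]1[C:8](C)=[N:2][S:5]2`

Taken from left to right as drawn, the one reaction is a 1,3-dipolar cycloaddition of a nitrile sulfide to an alkene and so is the other.

Same in both members: the alkene partner, a five-membered ring with a ketone, a ring double bond and a methoxy group on that double bond. Its double bond is C6-C3; C3 carries the methoxy group and is joined to the ketone carbon, and C6 carries one hydrogen. The other partner has the same nitrile sulfide unit in both members: C8 triple-bonded to N2, and N2 bonded to S5, with a formal plus on N2 and a formal minus on S5. Left-hand side of each reaction: these two separate molecules. Right-hand side: one uncharged molecule with two fused five-membered rings. The new ring runs through C3, S5, N2, C8 and C6, and shares C6-C3 with the old ring. New on the right are C8-C6 and S5-C3. No bond is gone outright as drawn. C6-C3 drops to a single bond, and C8-N2 is drawn triple on the left and double on the right. The one changed group sits on C8: a methylene carrying a cyano group in the cyanomethyl member, a plain methyl group in the methyl member. On both sides of each reaction that group is bonded directly to C8, an atom whose bonds change. The cyano group of the cyanomethyl member stands one carbon away from C8.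

One definition serves both members: right-hand side less left-hand side, taken between the separate, relaxed molecules of the two sides; neither the level nor the medium changes: each number is a reaction energy at B3LYP-D3(BJ)/def2-SVP in the gas phase; neither kind of energy has structures of its own: structures and harmonic frequencies are those of B3LYP-D3(BJ)/def2-SVP; reaction energies are ranked with their signs, the more negative being the lower, and not ranked at 1.0 kcal/mol or less apart; each free energy is that of ideal gases at 1 atm and 298.15 K; where two molecules become one, the free motion of two is traded for vibration in one, and the entropy so lost puts the reaction energy in free energy above the electronic one. Taken in electronic energy, the reaction energy is -46.0 kcal/mol in the cyanomethyl member's case and -38.2 kcal/mol in the methyl member's; the difference comes to 7.8 kcal/mol, and the lower value belongs to the cyanomethyl member. The reaction energies in free energy are -28.5 kcal/mol (the cyanomethyl member) and -21.9 kcal/mol (the methyl member); the cyanomethyl member's reaction energy is the lower of the two, by 6.6 kcal/mol. The methyl member's reaction energy less the cyanomethyl member's equals the energy of an exchange on paper, in which the methyl member's reaction runs forwards and the cyanomethyl member's backwards. The shifts from electronic energy to free energy are +17.5 kcal/mol (the cyanomethyl member) and +16.3 kcal/mol (the methyl member); with its sign, the difference is +7.8 kcal/mol before and +6.6 kcal/mol after the change, 1.2 kcal/mol apart. From 621 reactions of this class 1,131 pairs were formed and counted: a reaction energy shifts by 17.4 kcal/mol in the median, a difference by 0.7 kcal/mol (sizes only); eight in ten differences change by 1.4 kcal/mol at most; a lower member can be named in electronic energy in 879 pairs: in free energy the same member is lower in 802, the other in none, and the call is too close in 77; that count includes this pair. Given a further pair from this class, the difference in electronic energy is kept as the estimate in free energy, with 1.4 kcal/mol either way covering eight cases out of ten; in 802 of the 879 ranked pairs the lower member stays the same; single reaction energies are shifted at least twice as much, 17.4 kcal/mol against 0.7 kcal/mol in the median; what is measured is the change of the kind of energy, not the error of the harmonic treatment. Carried over unchanged, this pair's difference would be off by 1.2 kcal/mol, within the 1.4 kcal/mol allowed; in electronic energy as in free energy, the lower reaction energy belongs to the cyanomethyl member.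

How often such an estimate holds was counted on some computed cases of the class; for further cases it may hold less often.

On the same geometries the more reliable ωB97M-V/def2-TZVP gives electronic reaction energies of -53.2 kcal/mol for the cyanomethyl member and -44.6 kcal/mol for the methyl member.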